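`C[Se][C@H]1C[C@:2]2(C)[N:1]=[CH:9][C@H:6]1[N:4]=[N:8]2>>C[Se][C@H]1C[C:2](C)=[N:1][CH:9]=[CH:6]1.[N:4]#[N:8]`

`COC(=O)[C@@:2]12C[C@H]([Se]C)[C@@H:6]([CH:9]=[N:1]1)[N:4]=[N:8]2>>COC(=O)[C:2]1=[N:1][CH:9]=[CH:6][C@@H]([Se]C)C1.[N:4]#[N:8]`

Read from left to right, both reactions drawn here are of one class: each is a retro-Diels-Alder loss of dinitrogen from the bridged adduct of an azine and an alkene or allene.

The cage is the same in both starting materials: C2 and C6 are its bridgeheads, and three two-atom bridges tie them to each other, so every ring in the cage is six-membered. One bridge is the nitrogen pair N8 and N4, joined by a double bond. The second is N1 and C9, also joined by a double bond. The third is a methylene group on C2 and a ring carbon on C6, and that ring carbon carries a methylselenyl group.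

In the methyl member and the methoxycarbonyl member alike, C2-N8 breaks and N4-C6 breaks in the same step, and no new bond forms between separate atoms. N8-N4 rises to a triple bond, C2-N1 rises to a double bond, C6-C9 rises to a double bond, and C9-N1 drops to a single bond.

The one group that is changed stands on C2, a reacting atom that gives up a bond to nitrogen: there is a methyl group in the methyl member and a methyl ester in the methoxycarbonyl member. Each reaction gives dinitrogen and a six-membered ring of five carbons and one nitrogen, with the changed group still on C2 and the methylselenyl group still in place.

The energies at both levels rest on the geometries optimised at B3LYP-D3(BJ)/def2-SVP; at 1.0 kcal/mol or less a gap counts as too close to call; the barriers are given in electronic energy, in the gas phase; the two barriers have the same kind of zero: the reactant at its lowest located minimum.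

The methyl member comes to a barrier of 8.1 kcal/mol at B3LYP-D3(BJ)/def2-SVP, the methoxycarbonyl member to one of 6.7 kcal/mol, a gap of 1.4 kcal/mol with the methoxycarbonyl member as the lower.

At B3LYP-D3(BJ)/def2-TZVP the barrier is 6.5 kcal/mol for the methyl member and 5.3 kcal/mol for the methoxycarbonyl member; the methoxycarbonyl member's is the lower by 1.2 kcal/mol.

Between B3LYP-D3(BJ)/def2-SVP and B3LYP-D3(BJ)/def2-TZVP the two barriers move by -1.6 kcal/mol (the methyl member) and -1.4 kcal/mol (the methoxycarbonyl member); the gap, the methoxycarbonyl member's barrier less the methyl member's, goes from -1.4 kcal/mol to -1.2 kcal/mol: a move of 0.2 kcal/mol.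

Among 416 counted pairs that 385 reactions of the class form, 1.3 kcal/mol is the median size of a barrier's move and 0.1 kcal/mol that of a gap's; eight of ten gaps move by 0.3 kcal/mol or less; of the 71 pairs with a called gap at B3LYP-D3(BJ)/def2-SVP the order is the same at B3LYP-D3(BJ)/def2-TZVP for 55, the other way round for none and too close to call for 16; this pair is one of those counted.

Turning to a further pair of the class, the gap at B3LYP-D3(BJ)/def2-SVP carries over to B3LYP-D3(BJ)/def2-TZVP as it is, within 0.3 kcal/mol in eight cases of ten; the barriers themselves move at least twice as far: 1.3 kcal/mol in the median against 0.1 kcal/mol; how true either level is lies outside these numbers.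

This pair's gap moves by 0.2 kcal/mol, within the allowance of 0.3 kcal/mol; the methoxycarbonyl member has the lower barrier at B3LYP-D3(BJ)/def2-SVP and at B3LYP-D3(BJ)/def2-TZVP alike: the order holds.

How often such an estimate holds was counted on some computed cases of the class; for further cases it may hold less often.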